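I look at what is drawn: `CC(=O)O[C:2]([CH:1]=[CH2:4])=[CH2:8].CC/[CH:7]=[N:5]/C>>CC[C@@H:7]1[CH2:8][C:2](OC(C)=O)=[CH:1][CH2:4][N:5]1C`. C2 carries the acetoxy group and stands next to the methylene end C8. C4 is the other methylene end, joined to C1. C7 carries the ethyl group. N5 carries a methyl group.

The step drawn here, read from left to right, is a hetero-Diels-Alder reaction of a diene with a heterodienophile.

Two bonds form: C8-C7 and C4-N5. C2-C1 rises to a double bond. C8-C2 drops to a single bond. C1-C4 drops to a single bond. C7-N5 drops to a single bond. The product ring has six atoms.

How high should the climb be? The forecaster reasoned that the oxygen on C2 would push electron density onto C8. It thought that C8 would reach for the electrophilic C7. It expected C8-C7 to run ahead of C4-N5, and that should soften the barrier. The forecaster judged that a plain alkyl imine would add a cost through its lone pair and methyl group. From those two pulls it guessed a barrier.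

The end of the step gets its own reasoning. The forecaster expected a moderately downhill step. It reasoned that the lost carbon-nitrogen pi bond would be comparatively strong, and that the new carbon-nitrogen sigma bond would be a little weak.

Now I need energies. What follows is electronic energy at ωB97M-V/def2-TZVP on geometries from B3LYP-D3(BJ)/def2-SVP in the gas phase, with each barrier counted from the separated molecules, wherever nothing else is named. The calculation gives a barrier of 21.6 kcal/mol at ωB97M-V/def2-TZVP//B3LYP-D3(BJ)/def2-SVP in the gas phase, in electronic energy, above the separated molecules. The blind forecast of 25.0 kcal/mol for the barrier in electronic energy above the separated molecules at ωB97M-V/def2-TZVP//B3LYP-D3(BJ)/def2-SVP in the gas phase lies 3.4 kcal/mol over the calculated value.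

I move the zero next. The same saddle point carries a barrier of 24.7 kcal/mol at ωB97M-V/def2-TZVP//B3LYP-D3(BJ)/def2-SVP in the gas phase, in electronic energy, above the complex of the two partners.

I want the gap between the two zeros on the level that made the geometries. Counted from the complex of the two partners the barrier in electronic energy at B3LYP-D3(BJ)/def2-SVP in the gas phase is 3.0 kcal/mol higher than counted from the separated molecules. One caution: in a basis of this size each partner borrows the other's basis functions once the two are close, which lowers the complex and the transition state by a few kcal/mol against the separated molecules (basis-set superposition).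

Now I change the level and keep the structures. One set of structures, the saddle point and the minima on both sides as optimised at B3LYP-D3(BJ)/def2-SVP, gives a barrier in electronic energy above the separated molecules in the gas phase of 16.0 kcal/mol at B3LYP-D3(BJ)/def2-SVP, 25.8 kcal/mol at B3LYP/6-31G(d), 19.8 kcal/mol at M06-2X/6-311+G(d,p), 21.2 kcal/mol at M06-2X/def2-TZVP and 21.6 kcal/mol at ωB97M-V/def2-TZVP.

I take the shifts one at a time. From B3LYP-D3(BJ)/def2-SVP to B3LYP/6-31G(d)//B3LYP-D3(BJ)/def2-SVP the barrier, counted from the separated molecules, rises by 9.8 kcal/mol; both barriers are in electronic energy in the gas phase. Next, from B3LYP-D3(BJ)/def2-SVP to M06-2X/6-311+G(d,p)//B3LYP-D3(BJ)/def2-SVP the barrier, counted from the separated molecules, rises by 3.8 kcal/mol; both barriers are in electronic energy in the gas phase. Then the triple-zeta partner of that functional: from B3LYP-D3(BJ)/def2-SVP to M06-2X/def2-TZVP//B3LYP-D3(BJ)/def2-SVP the barrier, counted from the separated molecules, rises by 5.2 kcal/mol; both barriers are in electronic energy in the gas phase.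

Continuum surroundings come last. Going from the gas phase to a conductor-like polarizable continuum model of acetonitrile at B3LYP-D3(BJ)/def2-SVP, in electronic energy, moves the barrier, counted from the separated molecules, by 1.0 kcal/mol: the two values count as about the same, and going from the gas phase to the SMD (solvation model based on density) continuum model of acetonitrile at B3LYP-D3(BJ)/def2-SVP, in electronic energy, moves the barrier, counted from the separated molecules, by 0.2 kcal/mol: the two values count as about the same. I try the second medium. Going from the gas phase to a conductor-like polarizable continuum model of toluene at B3LYP-D3(BJ)/def2-SVP, in electronic energy, moves the barrier, counted from the separated molecules, by 0.5 kcal/mol: the two values count as about the same, and going from the gas phase to the SMD (solvation model based on density) continuum model of toluene at B3LYP-D3(BJ)/def2-SVP, in electronic energy, moves the barrier, counted from the separated molecules, by 0.3 kcal/mol: the two values count as about the same.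

Where does the step lead? The step has a reaction energy of -30.9 kcal/mol at B3LYP-D3(BJ)/def2-SVP in the gas phase, in electronic energy, between the minima at the two ends of the path. I write down a reaction energy of -32.2 kcal/mol at ωB97M-V/def2-TZVP//B3LYP-D3(BJ)/def2-SVP in the gas phase, in electronic energy, between the minima at the two ends of the path. I also note a reaction energy of -35.2 kcal/mol at ωB97M-V/def2-TZVP//B3LYP-D3(BJ)/def2-SVP in the gas phase, in electronic energy, between the separate, relaxed molecules of the two sides. The blind forecast of -27.0 kcal/mol for the reaction energy in electronic energy between the separate, relaxed molecules of the two sides at ωB97M-V/def2-TZVP//B3LYP-D3(BJ)/def2-SVP in the gas phase lies 8.2 kcal/mol over the calculated value.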